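The cyanomethyl member is drawn as `C/[N:9]=[C:6](\CC#N)[O:2][c:3]1ccccc1>>C[N:9]([C:6](CC#N)=[O:2])[c:3]1ccccc1`, the trifluoromethyl member as `C/[N:9]=[C:6](\C(F)(F)F)[O:2][c:3]1ccccc1>>C[N:9]([C:6](C(F)(F)F)=[O:2])[c:3]1ccccc1`. As drawn, from left to right, either reaction is a Chapman rearrangement.

What stays the same in both reactions is the core that reacts. Each reactant is a phenyl imidate: the carbon C6 carries a double bond to N9 and a single bond to O2, N9 bears a methyl group, and O2 is joined to C3, a carbon of the phenyl ring. In both reactions the bond C3-N9 forms and the bond C3-O2 breaks, so the phenyl ring passes from oxygen to nitrogen through C3. O2-C6 rises to a double bond and C6-N9 drops to a single bond. The one group that is changed is the third substituent on C6. In the cyanomethyl member it is a cyanomethyl group, whose methylene carbon is bonded to C6 and carries the cyano group; in the trifluoromethyl member it is a trifluoromethyl group, whose carbon is bonded to C6 and carries three fluorine atoms. C6 is no end of the bond that forms or of the bond that breaks; its neighbours O2 and N9 are. The products are tertiary amides with methyl and phenyl groups on N9 and a carbonyl at C6: a cyanoacetamide from the cyanomethyl member, a trifluoroacetamide from the trifluoromethyl member.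

At 1.0 kcal/mol or less a gap counts as too close to call; the kind of energy and the medium stay the same throughout: electronic energy, in the gas phase; one set of geometries, from B3LYP-D3(BJ)/def2-SVP, serves both levels; either member's barrier starts from the reactant at its lowest located minimum. The cyanomethyl member comes to a barrier of 42.5 kcal/mol at B3LYP-D3(BJ)/def2-SVP, the trifluoromethyl member to one of 43.7 kcal/mol; the cyanomethyl member's is the lower by 1.2 kcal/mol. At ωB97M-V/def2-TZVP the barrier is 43.9 kcal/mol for the cyanomethyl member and 43.6 kcal/mol for the trifluoromethyl member: 0.3 kcal/mol apart, and so too close to call. The cyanomethyl member's barrier moves by +1.4 kcal/mol from B3LYP-D3(BJ)/def2-SVP to ωB97M-V/def2-TZVP, the trifluoromethyl member's by -0.1 kcal/mol; the trifluoromethyl member's barrier less the cyanomethyl member's makes a gap of +1.2 kcal/mol before the change and of -0.3 kcal/mol after, a move of 1.5 kcal/mol. For the 178 pairs counted in this class, which 132 reactions make up, the median size of a barrier's move is 0.5 kcal/mol, that of a gap's move 0.5 kcal/mol; 1.0 kcal/mol or less is the move of eight gaps in ten; of the 99 pairs whose gap is called at B3LYP-D3(BJ)/def2-SVP, the order at ωB97M-V/def2-TZVP is the same in 79, the reverse in none and too close to call in 20; the count takes in this pair too. Where a further pair of the class comes in, the gap at B3LYP-D3(BJ)/def2-SVP stands for the gap at ωB97M-V/def2-TZVP, give or take 1.0 kcal/mol in eight cases of ten; the barriers themselves move no further in this class: 0.5 kcal/mol in the median against 0.5 kcal/mol; these numbers are on the change of level alone, not on how true either level is. For this pair the gap's move is 1.5 kcal/mol: beyond the 1.0 kcal/mol that covers eight cases of ten; the cyanomethyl member has the lower barrier at B3LYP-D3(BJ)/def2-SVP; at ωB97M-V/def2-TZVP the two are too close to call.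

How often such an estimate holds was counted on some computed cases of the class; for further cases it may hold less often.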